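`COc1cccc([S@:2]([CH2:4][CH:9]=[CH2:6])=[O:5])c1>>COc1cccc([S:2][O:5][CH2:6][CH:9]=[CH2:4])c1`

`COC(=O)c1ccc([S@:2]([CH2:4][CH:9]=[CH2:6])=[O:5])cc1>>COC(=O)c1ccc([S:2][O:5][CH2:6][CH:9]=[CH2:4])cc1`

Taken from left to right as drawn, each of the two reactions is a [2,3]-sigmatropic rearrangement of an allylic sulfoxide or selenoxide (the Mislow-Evans type).

One group tells the structures apart, the aryl ring on S2: the 3-methoxyphenyl member carries a methoxy group meta to sulfur on that ring, the 4-(methoxycarbonyl)phenyl member an ester group para to sulfur. On the left-hand side of each reaction stands an allyl aryl sulfoxide. There S2 carries the ring, a double bond to O5 and the allyl chain, which is bonded through its methylene carbon C4, with C9 in the middle and the terminal alkene carbon C6 at the end. On the right-hand side stands an isomer in which sulfur and the allyl chain are joined through oxygen: the chain runs S2, O5, C6, C9, C4, and C4 is now the terminal alkene carbon. In both members one bond forms, C6-O5, and one breaks, C4-S2. Between the two sides, C6-C9 drops to a single bond, C9-C4 rises to a double bond and S2-O5 drops to a single bond. S2 is an atom whose bonds change, and the aryl ring stands directly on it on both sides of each reaction. The methoxy group and the ester group stand further off, with ring atoms between them and S2.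

Two reaction energies within 1.0 kcal/mol of each other are too close to call; otherwise the more negative one is named as the lower; what is compared throughout is the electronic reaction energy in the gas phase; right-hand side less left-hand side, taken between the reactant and the product, each at its lowest located minimum: that is either member's reaction energy; reactants and products keep the structures optimised at B3LYP-D3(BJ)/def2-SVP, at whichever level their energy is computed.

The 3-methoxyphenyl member has a reaction energy of -9.2 kcal/mol at B3LYP-D3(BJ)/def2-SVP, the 4-(methoxycarbonyl)phenyl member one of -10.7 kcal/mol; the 4-(methoxycarbonyl)phenyl member's reaction energy is the lower of the two, by 1.5 kcal/mol.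

Taken at ωB97M-V/def2-TZVP, the reaction energy is 0.2 kcal/mol in the 3-methoxyphenyl member's case and 0.0 kcal/mol in the 4-(methoxycarbonyl)phenyl member's: a difference of 0.2 kcal/mol, too close to call.

Run the 4-(methoxycarbonyl)phenyl member's reaction forwards and the 3-methoxyphenyl member's backwards, on paper: the energy of that exchange is the 4-(methoxycarbonyl)phenyl member's reaction energy less the 3-methoxyphenyl member's.

On going from B3LYP-D3(BJ)/def2-SVP to ωB97M-V/def2-TZVP the reaction energy of the 3-methoxyphenyl member shifts by +9.4 kcal/mol, the one of the 4-(methoxycarbonyl)phenyl member by +10.7 kcal/mol; with its sign, the difference is -1.5 kcal/mol before and -0.2 kcal/mol after the change, 1.3 kcal/mol apart.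

In this class, where 155 pairs of 130 reactions are counted, 0.8 kcal/mol is the median size of a difference's change, 9.6 kcal/mol that of a reaction energy's shift; in eight pairs out of ten the change is 1.3 kcal/mol or less; of 103 pairs with a lower member at B3LYP-D3(BJ)/def2-SVP, that member is still the lower at ωB97M-V/def2-TZVP in 79, the other one in 1, and the call is too close in 23; this pair was itself counted for the class.

In the case of one more pair from this class, no correction is applied: the difference at B3LYP-D3(BJ)/def2-SVP is taken over at ωB97M-V/def2-TZVP, and eight times out of ten that misses by 1.3 kcal/mol or less; of the 103 ranked pairs the ranking survives in 79; a difference changes by 0.8 kcal/mol in the median, a reaction energy on its own shifts by 9.6 kcal/mol: at least twice as much; the 1.3 kcal/mol reflects how the differences scatter, not how accurate either level is.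

For this pair the rule is off by 1.3 kcal/mol, a miss within the 1.3 kcal/mol that covers eight pairs in ten; and a ranking is possible at B3LYP-D3(BJ)/def2-SVP (the 4-(methoxycarbonyl)phenyl member lower) but not at ωB97M-V/def2-TZVP.

How often such an estimate holds was counted on some computed cases of the class; for further cases it may hold less often.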